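`COc1ccc([C:3](=[CH2:9])[CH2:5][O:8][C:7](OC)=[S:2])cc1`

S2-C9 has to form and O8-C5 has to break, and the labelled drawing carries both: `COc1ccc([C:3](=[CH2:9])[CH2:5][O:8][C:7](OC)=[S:2])cc1>>COc1ccc([C:3]([CH2:9][S:2][C:7](OC)=[O:8])=[CH2:5])cc1`. As drawn, from left to right, this step is a [3,3] rearrangement of an O-allylic thiono compound to the S-allylic thiolo compound, drawn as one step.

Each side of the drawing is a single neutral molecule. The left-hand molecule, `[CH2:9]=[C:3]([CH2:5][O:8][C:7](=[S:2])OC)c1ccc(OC)cc1`, is an allylic ester: its methylene carbon C5 holds O8, and O8 belongs to a thiocarbonyl group with sulfur S2 at its end. A methoxy group sits on C7, the central carbon of that group. C3, the middle carbon of the allyl unit, carries a para-methoxyphenyl ring, and C9 is the terminal methylene carbon of the allyl unit. The atoms S2, C7, O8, C5, C3 and C9 make up a chain of six atoms, with S2 and C9 as its two ends. The right-hand molecule, `[CH2:5]=[C:3]([CH2:9][S:2][C:7](=[O:8])OC)c1ccc(OC)cc1`, is an isomer of the left-hand one, with sulfur in place of oxygen on the allylic methylene carbon, which is now C9. C5 is the terminal methylene carbon on this side, and C7 is a carbonyl carbon. The new bond S2-C9 joins the two ends of the chain, and O8-C5 breaks at the other end of the allyl unit. S2-C7 drops to a single bond, and C7-O8 rises to a double bond. Within the allyl unit, C3-C9 drops to a single bond, and C5-C3 rises to a double bond.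

The geometries, the harmonic frequencies and the energies all come from one level, B3LYP-D3(BJ)/def2-SVP in the gas phase; for both reaction energies the reactant side's energy is taken off the product side's: a difference between the reactant and the product, each at its lowest located minimum; the class is one in which one molecule becomes another; 298.15 K, every species an ideal gas at 1 atm. In electronic energy the reaction energy is -15.3 kcal/mol, in free energy -15.7 kcal/mol: this step's correction comes to -0.4 kcal/mol. This correction is made of -0.6 kcal/mol in zero-point energy and thermal enthalpy and +0.2 kcal/mol in the entropy term. Taking every class together, over 14,077 computed steps in which one molecule becomes another, none larger than 26 non-hydrogen atoms, the middle one of the corrections is 0.0 kcal/mol; four in five stay between -1.7 kcal/mol and +2.8 kcal/mol; where no class is known, nothing is added to the electronic reaction energy; keep a margin of 2.8 kcal/mol. In this one class 344 steps are counted: median correction -1.0 kcal/mol, four fifths of them between -1.8 kcal/mol and -0.2 kcal/mol; the step told here stands inside that range. The reaction energy in free energy of a further step of this class is estimated by its electronic reaction energy less 1.0 kcal/mol, the margin being 0.8 kcal/mol (how far that range reaches from its median); the margins told here describe the correction's spread, not the reaction energy's accuracy. On this step the coarser rule adds nothing: -15.3 kcal/mol against -15.7 kcal/mol computed, 0.4 kcal/mol apart, inside the coarser rule's margin of 2.8 kcal/mol. With the class's median instead, -15.3 kcal/mol less 1.0 kcal/mol makes -16.3 kcal/mol, 0.6 kcal/mol away from the computed -15.7 kcal/mol, inside the class's margin of 0.8 kcal/mol; here the coarser rule comes nearer.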